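`C1CC1[N+:6](=[CH2:8])[O-:1].O=C1OC[CH:4]=[CH:5]1>>O=C1OC[C@@H:4]2[O:1][N:6](C3CC3)[CH2:8][C@H:5]12`

`CC[N+:6](=[CH2:8])[O-:1].O=C1OC[CH:4]=[CH:5]1>>CC[N:6]1[CH2:8][C@@H:5]2C(=O)OC[C@@H:4]2[O:1]1`

As drawn, from left to right, either reaction is a 1,3-dipolar cycloaddition of a nitrone to an alkene.

One group separates the two structures: the cyclopropyl member bears a cyclopropyl ring on N6, and the ethyl member bears an ethyl group on that same atom. Each of these molecules is a nitrone, in which C8, a methylene carbon, is double-bonded to N6, and N6, formally positive, also holds O1, formally negative. The partner is the same in both reactions, a five-membered unsaturated lactone. C4 and C5 are the two carbons of its double bond; C5 stands next to the carbonyl carbon, and C4 stands next to the ring methylene attached to the ring oxygen. In both reactions two bonds form, C8-C5 and O1-C4. C8-N6 drops to a single bond, and C5-C4 drops to a single bond. The changed group stands directly on N6, the middle atom of the dipole. N6 takes part in neither new bond, and it is bonded to both O1 and C8, which do. Each product holds a new five-membered ring of O1, N6, C8, C5 and C4, fused to the lactone ring at C4 and C5, and carries no formal charges; its cyclopropyl or ethyl group stands on N6.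

Both levels use one set of geometries, optimised at B3LYP-D3(BJ)/def2-SVP; every barrier below is an electronic energy in the gas phase; both members' barriers are counted from the separated molecules; at 1.0 kcal/mol or less a gap counts as too close to call. Each member's transition state is the endo one; the exo paths are not compared here.

The cyclopropyl member comes to a barrier of 5.8 kcal/mol at B3LYP-D3(BJ)/def2-SVP, the ethyl member to one of 3.6 kcal/mol: the ethyl member has the lower barrier, by 2.2 kcal/mol.

For the cyclopropyl member the barrier at B3LYP-D3(BJ)/def2-TZVP is 11.1 kcal/mol, for the ethyl member it is 9.7 kcal/mol; the gap is 1.4 kcal/mol, and the lower barrier is the ethyl member's.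

Set against B3LYP-D3(BJ)/def2-SVP, B3LYP-D3(BJ)/def2-TZVP moves the cyclopropyl member's barrier by +5.3 kcal/mol and the ethyl member's by +6.1 kcal/mol: the gap (the ethyl member's barrier less the cyclopropyl member's) goes from -2.2 kcal/mol to -1.4 kcal/mol and so moves by 0.8 kcal/mol.

Taking the counted pairs of the class together, 161 pairs of 208 reactions, a single barrier moves by a median of 5.1 kcal/mol, the gap of a pair by a median of 0.4 kcal/mol, signs left aside; eight of ten gaps stay within 0.9 kcal/mol; where the gap is called at B3LYP-D3(BJ)/def2-SVP, in 97 pairs, the order holds at B3LYP-D3(BJ)/def2-TZVP in 81, turns in 2 and is too close to call in 14; this pair is one of those counted.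

Turning to a further pair of the class, the gap at B3LYP-D3(BJ)/def2-TZVP is usually found within 0.9 kcal/mol of the gap at B3LYP-D3(BJ)/def2-SVP; the barriers themselves move at least twice as far: 5.1 kcal/mol in the median against 0.4 kcal/mol; how true either level is lies outside these numbers.

This pair's own move of the gap, 0.8 kcal/mol, lies within the 0.9 kcal/mol that covers eight cases of ten; the ethyl member has the lower barrier at B3LYP-D3(BJ)/def2-SVP and at B3LYP-D3(BJ)/def2-TZVP alike: the order holds.

How often such an estimate holds was counted on some computed cases of the class; for further cases it may hold less often.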